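Let us look at what is drawn on the board. The hydrogen member is `[CH2:7]=[CH2:2].Fc1ccc([C:6](=[O:1])[O:8][OH:4])cc1>>[CH2:7]1[CH2:2][O:4]1.Fc1ccc([C:6]([OH:1])=[O:8])cc1`. Its alkene is `[CH2:7]=[CH2:2]`, with two methylene ends, C2 and C7. The methyl member keeps the peroxy acid `[O:1]=[C:6]([O:8][OH:4])c1ccc(F)cc1` and takes `[CH2:7]=[CH:2]C` as its alkene. Its one methyl group stands directly on C2, an atom that gains a bond to O4 in the drawing. C7 stays a methylene end in both members. On the acid side, O4 carries H4 and is bonded to O8; O8 sits on C6, and C6 bears the carbonyl oxygen O1 and the fluorinated ring. Reading across the arrow, C7-O4 and C2-O4 form, O4-O8 and O4-H4 break, and H4-O1 forms. The one change we made sits on a reacting atom.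

What should a methyl group there do? The forecaster reasoned that the transferred oxygen would be electrophilic toward the double bond. It expected the alkene to develop partial positive character in the transition state. A methyl group on C2 should stabilise that positive character and make the double bond a better nucleophile. The forecaster concluded that the methyl member would have the lower barrier. It also guessed how wide the gap between the two barriers would be.

Unless something else is named, an energy here is an electronic energy at ωB97M-V/def2-TZVP on geometries from B3LYP-D3(BJ)/def2-SVP in the gas phase and a barrier is counted from the separated molecules. The blind forecast that the methyl member would have the lower barrier holds: the barrier in electronic energy above the separated molecules at ωB97M-V/def2-TZVP//B3LYP-D3(BJ)/def2-SVP in the gas phase for the methyl member, 22.4 kcal/mol, is lower than that for the hydrogen member, 24.8 kcal/mol. As to the size of the gap, the blind forecast of 2.5 kcal/mol for the gap by which the methyl member would lie below the other, both barriers taken in electronic energy above the separated molecules at ωB97M-V/def2-TZVP//B3LYP-D3(BJ)/def2-SVP in the gas phase, came out 0.1 kcal/mol too large, which counts as a hit. For the one group on C2, the barrier in electronic energy above the separated molecules at ωB97M-V/def2-TZVP//B3LYP-D3(BJ)/def2-SVP in the gas phase of the methyl member lies 2.4 kcal/mol below that of the hydrogen member.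

Now we look at each transition state, bond by bond. Bond orders are Wiberg bond orders in the IAO basis, at B3LYP-D3(BJ)/def2-SVP. We begin at the atom that carries the methyl group, with C2-O4 beside its counterpart C7-O4. At the transition state of the methyl member, C7-O4 and C2-O4 are about equally far along, and at the transition state of the hydrogen member, C7-O4 and C2-O4 are about equally far along.

Then we turn to the hydrogen that must move, and to O4-H4 as it breaks. Against the forming bond at C2, at the transition state of the methyl member, C2-O4 is further along than O4-H4, and at the transition state of the hydrogen member, O4-H4 is less advanced than C2-O4. We put the same question to H4-O1, where the hydrogen arrives on O1. At the transition state of the methyl member, C2-O4 is further along than H4-O1, and at the transition state of the hydrogen member, H4-O1 is less advanced than C2-O4.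

O4-O8 is the bond that must release the oxygen, and we set it beside the two bonds at H4. At the transition state of the methyl member, O4-H4 is less advanced than O4-O8, and at the transition state of the hydrogen member, O4-H4 is less advanced than O4-O8. At the transition state of the methyl member, O4-O8 is further along than H4-O1, and at the transition state of the hydrogen member, H4-O1 is less advanced than O4-O8.

Where along the path do these saddle points stand? The transition state is early in both members. Now we set the members side by side. The two members are about the same in the mean share of their change in bond order that the several forming and breaking bonds have made, the share of its change in bond order that C7-O4 has made, the share of its change in bond order that C2-O4 has made, the share of its change in bond order that H4-O1 has made, the share of its change in bond order that O4-H4 has made, the share of its change in bond order that O4-O8 has made and the synchronicity, all at the transition state.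

What remains is where the step ends, with `C1CO1` and `C[C@H]1CO1` on the board beside the acid `O=C(O)c1ccc(F)cc1`. The reaction energy in electronic energy between the separate, relaxed molecules of the two sides at ωB97M-V/def2-TZVP//B3LYP-D3(BJ)/def2-SVP in the gas phase for the methyl member, -50.7 kcal/mol, is lower than that for the hydrogen member, -48.7 kcal/mol. One more pair of barriers remains for the board. The barrier in electronic energy above the separated molecules at B3LYP-D3(BJ)/def2-SVP in the gas phase for the methyl member, 12.2 kcal/mol, is lower than that for the hydrogen member, 14.9 kcal/mol.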